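Let us put the step on the board: `c1(=O)c([CH:11]=[O:3])cc2c(n1CC#Cc1c(cccc1)C)cccc2.C1C[C@H]([N:4](/[CH:1]=[CH:6]/C)C1)[C:2]([OH:9])=O>>c1cc2cc(c(=O)n(CC#Cc3c(C)cccc3)c2cc1)[C@@H:11]([OH:3])[C@@H:6](/[CH:1]=[N+:4]1/[C@@H](CCC1)[C:2](=O)[O-:9])C`. On the left, C11 is an aldehyde carbon carrying O3, and it sits on the ring carbon next to the ring carbonyl group. C6 carries a methyl group and is double-bonded to C1. C1 sits on N4, the nitrogen of a five-membered ring. The ring carbon next to N4 bears C2, a carboxylic acid carbon, and the acid oxygen O9 holds H9. On the right, C11-C6 is a new bond, O3-H9 forms and H9-O9 breaks. C1-C6 becomes a single bond, N4-C1 turns into a double bond and C11-O3 becomes a single bond, so N4 carries a positive formal charge and O9 a negative one.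

The drawing shows an addition of a proline enamine to an aldehyde.

How high should the barrier be? The forecaster judged the aldehyde a good electrophile and the enamine electron-rich. It reasoned that a weak contact between the acid and the aldehyde oxygen, plus dispersion, would bind the two molecules in the gas phase. It thought that this attraction would offset much of the intrinsic barrier. The transition state should then lie near the separated reactants and slightly above them.

The forecaster reasoned that the new carbon-carbon sigma bond and oxygen-hydrogen bond would come at the cost of a carbon-oxygen pi bond and the acid's oxygen-hydrogen bond. It argued that the iminium and carboxylate charges would be unfavourable in the gas phase. It expected their closeness and a contact of the new hydroxyl group with the carboxylate to recover much of that cost. It expected the product to lie below the separated reactants.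

Now we need numbers. Barriers count from the isolated molecules, as gas-phase electronic energy, except where stated. OrbMol v2 (a neural network potential) produced the energies and geometries.

Our saddle point carries a 3.3 kcal/mol barrier in electronic energy above the separate molecules. The blind guess of 3.0 kcal/mol for the barrier in electronic energy above the isolated molecules ended up 0.3 kcal/mol too low. The path began from a single starting conformer.

Next we change the kind of energy. In the treatment of low modes after Grimme, each vibration's entropy lies between that of a harmonic oscillator and that of a free rotor, the softer the vibration the closer to the rotor, while zero-point energy and enthalpy stay harmonic. The same saddle point now shows a 19.2 kcal/mol barrier in free energy (1 atm, 298 K, Grimme's treatment of low modes) above the isolated molecules. In free energy, the barrier from the isolated molecules lies 15.9 kcal/mol above its value in electronic energy.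

Where does the count begin? We can also take the two molecules as one bound pair. The saddle point then shows a 15.6 kcal/mol barrier in electronic energy above the complex of the two partners. The electronic barrier is 12.3 kcal/mol higher from the two partners' complex than from the separated molecules. The free-energy figure for that pair is a 16.5 kcal/mol barrier in free energy above the partners' complex.

Where does the step lead? We find a reaction energy that comes to -11.9 kcal/mol in electronic energy between the separate, relaxed molecules of the two sides. The blind forecast of -12.0 kcal/mol for the reaction energy in electronic energy between the separated, relaxed molecules of the two sides turned out 0.1 kcal/mol too low. We also find a reaction energy that comes to 0.5 kcal/mol in electronic energy from start to end of the path (counted from the reactants' complex, not from the separated molecules). The potential stands in for ωB97M-V with def2-TZVPD. The energy of the saddle point was lowered by three tenths of a kcal/mol, a correction fitted to DFT on steps of this kind. Zero-point energy is missing from the electronic energies, while a hydrogen moves in this step.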